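`[Ni:4](<-[P:6](C(C)(C)C)(C)C(C)(C)C)([Cl:1])[CH2:3][CH2:5]c1ccc(Nc2sc(c(-c3cccnn3)n2)Cl)nc1`

On both sides of the step Ni4 holds P6 and Cl1, and C5 stays bonded to C3 and to a pyridine ring. On the carbon next to its nitrogen, that ring carries an amino nitrogen bearing hydrogen. This nitrogen joins a thiazole ring at the carbon between the ring's sulfur and nitrogen. The thiazole bears chlorine on the carbon beside sulfur and a pyridazine ring on the neighbouring carbon, and these rings stand apart from the atoms that change partners.

The step reads `[Ni:4](<-[P:6](C(C)(C)C)(C)C(C)(C)C)([Cl:1])[CH2:3][CH2:5]c1ccc(Nc2sc(c(-c3cccnn3)n2)Cl)nc1>>[NiH:4]<-1(<-[CH:5](c2ccc(nc2)Nc2nc(-c3cccnn3)c(s2)Cl)=[CH2:3]1)(<-[P:6](C)(C(C)(C)C)C(C)(C)C)[Cl:1]`.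

The step is the loss of a beta hydrogen from a nickel alkyl to the metal. An arrow marks a ligand atom that lends electrons to the metal, and arrows from neighbouring carbons stand for one side-on hold. A neural network potential named OrbMol v2 yielded energies and structures. At the start Ni4 carries di-tert-butylmethylphosphine and chloride. On the left the chain runs Ni4-C3-C5, with C3 a methylene group and C5 carrying H5 and the pyridine ring. On the right C3 and C5 are joined by a double bond, and H5, Cl1 and P6 all sit on Ni4. In the drawing Ni4-H5 forms, and C5-H5 breaks; C5 joins Ni4 as part of the bound alkene.

Some questions stay open in the picture. Does H5 already touch the metal before the step begins? The drawing leaves it out, but at the start H5 and C5 are already held by Ni4, an agostic contact. How tight is that contact? In the starting form C5-H5 measures 1.23 Å, and Ni4-C5 is 2.11 Å in the starting form. Where do the groups stand around Ni4 on each side? At the start C3 stands across Ni4 from P6, at the end the former H5 from Cl1, and no rearranged form was computed.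

The lengths then trace the path across the step, and H5 is the atom to follow first. How far does it travel onto the metal, and at which point? Ni4-H5 is 1.60 Å in the starting form, 1.44 Å at the top of the barrier and 1.43 Å in the final form. No length is given for C5-H5 in the transition structure, where the method is less sure. The carbon pair comes next. C3-C5 passes from 1.47 Å in the starting form to 1.40 Å at the top of the barrier and to 1.36 Å in the final form, and in the starting form Ni4-C3 is 1.88 Å, at the top of the barrier 2.00 Å. The ligands follow. Ni4-P6 comes to 2.22 Å at the top of the barrier, against 2.28 Å in the starting form and 2.18 Å in the final form, and at the top of the barrier Ni4-Cl1 comes to 2.22 Å; it is 2.17 Å in the starting form and 2.24 Å in the final form.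

The energies come last. OrbMol v2 imitates ωB97M-V/def2-TZVPD; a small network taught at that level on like steps corrected the electronic energies. Which spin state does the complex hold? The complex was taken as a singlet throughout. The scale is gas-phase electronic energy, from the starting minimum. The step carries a barrier that comes to 2.1 kcal/mol. One initial conformer lies behind the barrier. Does either end of the step sit apart from the other? End minus start is -0.1 kcal/mol, too little to call one the lower. How firmly does the barrier stand against the error of the method? In one direction, forward or back, the barrier is near the method's error. Does the moving hydrogen add anything to this count? Zero-point energy is left out of the electronic energies, and a hydrogen moves in this step. What lies beyond this step? The earlier and later steps of the cycle were not computed.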